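Look at this step the way the forecaster did. It could see the structures, the bonds that change, the level and the medium; it could see no number from the calculation, no energy, no length, no charge. You start from the same place, with this reaction: `CC[C:4]1=[CH:7][CH:1]=[CH:8]C1.FC[CH:3]=[O:9]>>CC[C@:4]12C[C@H:8]([CH:1]=[CH:7]1)[C@H:3](CF)[O:9]2`. The step drawn here, read from left to right, is a hetero-Diels-Alder reaction of a diene with a heterodienophile. Partner A is `CC[C:4]1=[CH:7][CH:1]=[CH:8]C1`, which bears C1, C4, C7 and C8, and partner B is `[O:9]=[CH:3]CF`, which bears C3 and O9.

Read the drawing with me. Partner A is a five-membered ring with an ethyl group on C4, and C8 at the other end of the diene carries only hydrogen. Partner B has a fluoromethyl group on the aldehyde carbon C3. What changes? Two bonds form: C8-C3 and C4-O9. In the drawn product C1-C7 rises to a double bond, while C8-C1, C7-C4 and C3-O9 each drop to a single bond.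

What would you say from there? The forecaster reasoned that an aldehyde carbonyl would be a poor dienophile without a Lewis acid. It thought that bringing two molecules together would add an entropic cost to the free-energy barrier. The forecaster inferred a figure for the barrier from those two points. The forecaster reasoned that the pull of the fluoromethyl group would make C3 the electrophilic end of the carbonyl. It reasoned that the ethyl group on C4 would push electron density toward C8 and that C8 would pair with C3. The forecaster expected C8-C3 to be the shorter of the two forming bonds at the transition state. It argued that C4-O9 would stay clearly longer because oxygen would be the less electrophilic end and C4 would become a quaternary center. The forecaster concluded that one bond would be developed and the other just begun, and that the transition state would be central overall.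

Now to the calculation. Unless something else is named, an energy here is a free energy (harmonic, 1 M) at ωB97M-V/def2-TZVP on geometries from B3LYP-D3(BJ)/def2-SVP in the gas phase and a barrier is counted from the separated molecules. How high is the climb? First comes a barrier that comes to 9.3 kcal/mol in electronic energy above the separated molecules at B3LYP-D3(BJ)/def2-SVP in the gas phase. With the saddle point and the minima on both sides kept as optimised at B3LYP-D3(BJ)/def2-SVP, the barrier in free energy (harmonic, 1 M) above the separated molecules in the gas phase comes to 23.3 kcal/mol at B3LYP-D3(BJ)/def2-SVP, 29.6 kcal/mol at B3LYP/6-31G(d), 22.3 kcal/mol at B3LYP-D3(BJ)/6-31G(d), 26.2 kcal/mol at ωB97X-D/def2-SVP and 27.4 kcal/mol at ωB97M-V/def2-TZVP. The blind forecast of 29.5 kcal/mol for the barrier in free energy (harmonic, 1 M) above the separated molecules at ωB97M-V/def2-TZVP//B3LYP-D3(BJ)/def2-SVP in the gas phase lies 2.1 kcal/mol over the calculated value. And the two sides of the reaction? The calculation reports a reaction energy that comes to 0.5 kcal/mol in free energy (harmonic, 1 M) between the separate, relaxed molecules of the two sides at ωB97M-V/def2-TZVP//B3LYP-D3(BJ)/def2-SVP in the gas phase.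

Go to the saddle point itself. It has a single imaginary frequency of 480i cm-1. Take the carbon-carbon bond: the optimised structure has C8-C3 at 1.95 Å at the transition state. The forecast of 2.08 Å for C8-C3 is 0.13 Å longer than the calculated value and counts as a hit. And the carbon-oxygen bond? Here the geometry shows C4-O9 at 2.14 Å. The forecast of 2.45 Å for C4-O9 is 0.31 Å longer than the calculated value. For scale, the path closes with C8-C3 at 1.56 Å at the product end of the path and C4-O9 at 1.47 Å.

What does reaching this shape cost each partner? The electronic distortion energy of partner A at B3LYP-D3(BJ)/def2-SVP in the gas phase, 20.9 kcal/mol, is larger than that of partner B, 15.4 kcal/mol. Set beside that, the calculation has an electronic interaction energy of -26.9 kcal/mol between the two distorted partners at the transition state at B3LYP-D3(BJ)/def2-SVP in the gas phase.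

Where does the charge go? One definition comes first. By bond order is meant the Wiberg bond order in the IAO basis, by charge the IAO charge, at B3LYP-D3(BJ)/def2-SVP. Partner A has given up 0.30 e of charge at the transition state, and partner B has taken up 0.30 e of charge at the transition state. On the oxygen of partner B you read a charge of -0.38 e on O9 at the reactant end of the path, and then a charge of -0.50 e on O9 at the transition state.

How far have the bonds come? The transition state has a bond order of 0.51 for C8-C3 and a bond order of 0.29 for C4-O9. In the ring of partner A you find a bond order of 1.46 for C1-C7, a bond order of 1.32 for C8-C1 and a bond order of 1.39 for C7-C4. The carbonyl of partner B shows a bond order of 1.41 for C3-O9. C8-C3 has made 53% of its change in bond order, and C4-O9 has made 32% of its change in bond order. On average the two forming bonds stand at 43% of their change in bond order. The blind forecast that the transition state would be central holds: this is a central transition state.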